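A sceptic starts from what can be checked, and that is the drawing: the first reaction is `[H]/[N:12]=[C:3]1/CC[CH2:9][CH2:8][O:10]1>>C1C[C@H:9]([CH3:8])[NH:12][C:3]1=[O:10]`, and the second reaction is `C[O:13][N:7](C)[CH2:4][OH:11]>>C[O:13][CH2:4][N:7](C)[OH:11]`.

Take the labels of the ring molecule atom by atom. C3 is a ring carbon with a double bond to N12 and a single bond to the ring oxygen O10, and that arrangement makes the molecule a cyclic imidate. N12 stands outside the ring, an imine nitrogen with a hydrogen of its own. O10 is bonded to C3 on one side and to C8 on the other. C8 is a methylene carbon, and C9 is the methylene carbon beside it. H9 is one of the hydrogens on C9. Two unlabelled methylene carbons complete the ring from C9 back to C3. Count the ring atoms to be sure: C3, the two unlabelled carbons, C9, C8 and O10 make six.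

Now the labels of the open chain. N7 is a nitrogen with three single bonds: to O13, to C4 and to an unlabelled methyl group. O13 carries a methyl group of its own, and it is the oxygen of a methoxy group on N7. C4 is a methylene carbon standing between N7 and O11. O11 is the oxygen of a hydroxyl group. This molecule has no ring and no double bond.

Next, the ring molecule's changes, read bond by bond. C8-O10 breaks, and the ring of six atoms opens there. N12-C9 forms, and a new ring stands, made of N12, C3, the two unlabelled carbons and C9. That ring has five atoms. N12-C3 drops to a single bond, and C3-O10 rises to a double bond.

Is the carbonyl oxygen of the product a new atom? The label says otherwise: it is O10, the atom that sat in the ring from the start. Did the extra hydrogen on C8 come from nitrogen? It did not. C9-H9 breaks and C8-H9 forms, with H9 passing between the two neighbouring carbons. C8 ends as a methyl group on C9. C9 now bears four different groups, namely a hydrogen, that methyl group, N12 and a ring methylene carbon, and the product is drawn with one configuration there. N12 keeps its hydrogen. The product is a lactam, with a carbonyl group and a ring nitrogen-hydrogen bond that the reactant lacks; the imine double bond and the ring oxygen are gone.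

The open chain needs the same check. N7-O13 breaks and C4-O11 breaks. C4-O13 forms and N7-O11 forms. The methoxy group has moved from N7 to C4, and the hydroxyl group has moved from C4 to N7. The bond between N7 and C4 remains, and so do both methyl groups. The product has a hydroxyl group on nitrogen and an ether oxygen between a methyl group and C4, where the start had a hydroxyl group on carbon.

Count the atoms that carry changes. In the ring rearrangement they are C3, H9, C8, C9, O10 and N12, six named atoms. In the open chain they are C4, N7, O11 and O13, four named atoms.

Set the drawings side by side and some things are alike. Every atom on the left of each arrow reappears on the right. Each drawing holds carbon, nitrogen, oxygen and hydrogen, with no formal charge anywhere. In each, two bonds form and two break. Other things differ: one has a ring on both sides of the arrow, the other has none, and one has double bonds that change their place, the other has no double bond at all. The hydrogens sit on the ring carbons and on nitrogen in one drawing, and on the methyl groups, on C4 and on O11 in the other.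

Between a ring of six atoms that ends as a ring of five and an open chain that swaps two groups, in the first reaction a hydrogen is among the atoms whose bonds form or break, in the second reaction none is; both start from one molecule and end as one; the two are paired because their electronic barriers lie within 5.0 kcal/mol, their heavy atoms within three, they share no molecule and are not of one class. All barriers here stand at ωB97M-V/def2-TZVP on geometries from B3LYP-D3(BJ)/def2-SVP in the gas phase; each barrier is counted from the minimum at the reactant end of the path. Temperature 298.15 K; zero-point and thermal terms from a frequency calculation at B3LYP-D3(BJ)/def2-SVP. For the first reaction, in kcal/mol: 83.1 in electronic energy, 78.1 with zero-point energy, 78.3 as an enthalpy, 78.4 as a free energy (harmonic, 1 atm), 78.2 as a free energy (low modes after Grimme, 1 M). For the second reaction, in kcal/mol: 82.7 in electronic energy, 79.3 with zero-point energy, 79.6 as an enthalpy, 79.3 as a free energy (harmonic, 1 atm), 79.1 as a free energy (low modes after Grimme, 1 M). From 1 atm to 1 M neither free-energy barrier moves: in each reaction one species becomes one saddle point. Apart from the standard state, the last step moves the first reaction's barrier by -0.2 and the second's by -0.2 kcal/mol: the low modes' treatment after Grimme. In electronic energy and in free energy (low modes after Grimme, 1 M) alike the two barriers lie within 1.0 kcal/mol of each other. Step by step, the first reaction's barrier less the second's changes by -1.6 with zero-point energy, by -0.1 on the way to enthalpy, by +0.4 on the way to free energy and by 0.0 kcal/mol in the last step: together -1.3 kcal/mol, from +0.4 kcal/mol in electronic energy to -0.9 kcal/mol in free energy (low modes after Grimme, 1 M); a plus raises the first reaction's barrier against the second's. Of the four steps zero-point energy moves the gap most; among pairs of this kind (a hydrogen at the changing bonds in one reaction alone; both from one molecule to one) chosen as this one is, computed alike, in which one step leads at all, it is that step in 74 of every 100. Zero-point energy shifts the first reaction's barrier by -5.0 and the second reaction's by -3.4 kcal/mol; the lower of the two steps is the first reaction's. In the drawn ring, C9-H9 sits on the methylene carbon C9, between C8 and the two unlabelled methylene carbons that lead to C3. As drawn, the first reaction starts with nine bonds to hydrogen, the second with nine. Above 2,500 cm-1 the first reaction has nine modes in the reactant and eight at the saddle point, the second nine and nine; in both the first count equals the number of bonds to hydrogen atoms; the first reaction has one such mode fewer at its saddle point and one bond to hydrogen that breaks, C9-H9; the second reaction has none fewer and none that breaks. The first reaction's zero-point step has -3.6 from the modes above 2,500 cm-1 and -1.4 kcal/mol from all other modes together, the second's +0.2 and -3.6 kcal/mol: the part of the modes above 2,500 cm-1 is the lower in the first reaction. In this pair, as in 79 of 100 of its kind, the lower zero-point step is that of the reaction with a hydrogen among the atoms whose bonds form or break; here every pair of the kind is counted, whichever step leads, and only the two zero-point steps are compared. The modes above 2,500 cm-1 are the stretches of the bonds to hydrogen; in the first reaction the hydrogen whose bond breaks has no such stretch at the saddle point, and that stretch's zero-point energy comes off the barrier; all other modes together close again 2.2 kcal/mol of the gap of 3.8 kcal/mol that the modes above 2,500 cm-1 put between the two zero-point steps.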